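What happens in this reaction, and how high is its barrier: `[CH2:9]=[N+:6]=[N-:1].COC(=O)C1=CC(=O)[CH:8]=[CH:4]C1=O>>COC(=O)C1=CC(=O)[C@H:8]2[CH2:9][N:6]=[N:1][C@H:4]2C1=O`?

The ring of atoms in which the bonds change has five members at the saddle point: C9, N6, N1, C4 and C8. As drawn, from left to right, this step is a 1,3-dipolar cycloaddition of a diazo compound to an alkene.

Take the two molecules in turn. The diazo compound is diazomethane, a chain of three heavy atoms. Its carbon, C9, bears two hydrogens and a double bond to N6. N6 carries a formal positive charge and is doubly bonded to the end nitrogen N1, which carries a formal negative charge.

The alkene partner is a quinone: a six-membered carbon ring with two ketone groups opposite each other and two ring double bonds. The reacting double bond is the one between C8 and C4. Each of these two carbons bears one hydrogen and is bonded to a ketone carbon of the ring. The second ring double bond stands on the other side of the two ketone groups. One of its carbons bears a methyl ester group and the other bears a hydrogen. The ester-bearing carbon is bonded to the ketone carbon attached to C4, and the hydrogen-bearing carbon to the ketone carbon attached to C8.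

Two bonds form. C9-C8 forms between the carbon end of the diazo compound and C8, and N1-C4 forms between its nitrogen end and C4. C9-N6 drops to a single bond, and C8-C4 drops to a single bond. N6-N1 is drawn as a double bond on both sides of the arrow. The ester-bearing double bond, the ketone groups and the ester group are drawn unchanged.

The product holds a new five-membered ring, which shares the edge between C8 and C4 with the six-membered ring. In it, C9 is a methylene group, C8 and C4 each bear one hydrogen and are drawn as stereocentres, and N6 and N1 carry no formal charge.

In this class two molecules meet at the saddle point; level, geometries and harmonic frequencies: B3LYP-D3(BJ)/def2-SVP; ideal gases, 298.15 K, 1 atm each; barriers count from the separated molecules. Added here are the changes in zero-point energy and thermal enthalpy and the entropy term, which is minus the temperature times the change in entropy. A correction of +13.2 kcal/mol leads from 6.0 kcal/mol in electronic energy to 19.2 kcal/mol in free energy. The entropy term alone comes to +12.2 kcal/mol: at the saddle point two molecules move as one unit, and free motion has turned into vibration. In the 641 reactions counted for this class the median correction is +14.4 kcal/mol, four in five from +13.4 kcal/mol to +15.5 kcal/mol; here it lies under that range. A margin of 1.1 kcal/mol around the electronic barrier plus 14.4 kcal/mol took in at least four in five of these reactions: keep it for a further reaction. Here: 6.0 kcal/mol plus 14.4 kcal/mol makes 20.4 kcal/mol, against 19.2 kcal/mol computed: 1.2 kcal/mol apart, outside the margin.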